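`[H]/N=[C:6](\[C:4]#N)[C:2](=O)[N:9]=O`

A: Four atoms carry the whole change: C6, C4, C2 and N9, and at the saddle point they form a ring of four. The step is `[H]/N=[C:6](\[C:4]#N)[C:2](=O)[N:9]=O>>[H]/N=[C:6](/[N:9]=O)[C:2](=O)[C:4]#N`.
B: Read it off for me. What sits where at the start?
A: In `[H]/N=[C:6](\[C:4]#N)[C:2](=O)[N:9]=O` the imine carbon C6 holds the cyano carbon C4, and the carbonyl carbon C2 next to it holds the nitroso nitrogen N9. In `[H]/N=[C:6](/[N:9]=O)[C:2](=O)[C:4]#N` the two groups have changed places.
B: Then two bonds break and two form?
A: Yes. C6-C4 breaks and C2-N9 breaks; C2-C4 forms and C6-N9 forms. The link between C6 and C2 is drawn the same on both sides, and so are the imine, the carbonyl oxygen, the nitrile and the nitroso oxygen.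
B: A swap of neighbours across one carbon-carbon link, then. How high is the saddle point, and how does that number differ from one level to another?
A: The convention comes before any energy: what follows is electronic energy at B3LYP-D3(BJ)/def2-SVP in the gas phase wherever nothing else is named, with each barrier counted from the minimum at the reactant end of the path. Saddle point and both minima were optimised there, and every other level is a single point on those structures.
B: Start with the geometry's own level.
A: For this exchange the calculation finds a barrier of 57.5 kcal/mol in electronic energy above the minimum at the reactant end of the path at B3LYP-D3(BJ)/def2-SVP in the gas phase. The two end minima are separated by a reaction energy in electronic energy between the minima at the two ends of the path at B3LYP-D3(BJ)/def2-SVP in the gas phase that comes to 1.3 kcal/mol.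
B: What does the dispersion term do to it?
A: Leaving that term out gives a barrier of 57.5 kcal/mol in electronic energy above the minimum at the reactant end of the path at B3LYP/def2-SVP//B3LYP-D3(BJ)/def2-SVP in the gas phase. As for the term itself, at B3LYP-D3(BJ)/def2-SVP, in electronic energy, the D3(BJ) dispersion term moves the barrier, counted from the minimum at the reactant end of the path, by 0.0 kcal/mol, which counts as about the same.
B: Next level, please.
A: The single points there yield a barrier of 61.5 kcal/mol in electronic energy above the minimum at the reactant end of the path at M06-2X/def2-TZVP//B3LYP-D3(BJ)/def2-SVP in the gas phase. Against the geometry's own level, going from B3LYP-D3(BJ)/def2-SVP to M06-2X/def2-TZVP//B3LYP-D3(BJ)/def2-SVP, in electronic energy in the gas phase, raises the barrier, counted from the minimum at the reactant end of the path, by 4.1 kcal/mol. For the two ends I have a reaction energy in electronic energy between the minima at the two ends of the path at M06-2X/def2-TZVP//B3LYP-D3(BJ)/def2-SVP in the gas phase that comes to 0.0 kcal/mol.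
B: And the remaining one?
A: The ends come out with a reaction energy in electronic energy between the minima at the two ends of the path at ωB97M-V/def2-TZVP//B3LYP-D3(BJ)/def2-SVP in the gas phase that comes to 0.1 kcal/mol. The saddle point stands at a barrier of 63.1 kcal/mol in electronic energy above the minimum at the reactant end of the path at ωB97M-V/def2-TZVP//B3LYP-D3(BJ)/def2-SVP in the gas phase. Measured from where the geometry was found, going from B3LYP-D3(BJ)/def2-SVP to ωB97M-V/def2-TZVP//B3LYP-D3(BJ)/def2-SVP, in electronic energy in the gas phase, raises the barrier, counted from the minimum at the reactant end of the path, by 5.7 kcal/mol.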